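`Brc1ccc(-c2cn[c:4]([N:2]=[N+:9]=[N-:5])[n:6]c2)cc1`

The azide group stands on C4 of a pyrimidine ring, with N2 bonded to C4, N9 in the middle of the chain and N5 at its free end. C4 also has the ring nitrogen N6 as a direct neighbour. A bromophenyl group sits on the ring carbon opposite C4. The step as drawn is `Brc1ccc(-c2cn[c:4]([N:2]=[N+:9]=[N-:5])[n:6]c2)cc1>>Brc1ccc(-c2cn[c:4]3[n:2][n:9][n:5][n:6]3c2)cc1`. In the product, N5 is bonded to N6, so the new bond is N6-N5. The product carries a five-membered ring fused to the six-membered ring. The step drawn here, read from left to right, is an azide-tetrazole ring closure.

The forecaster reasoned that N5 would have to turn toward N6 at the cost of azide linearity. It reasoned that the approaching nitrogen lone pairs would repel each other. The forecaster judged N6 to be a weak nucleophile in an electron-poor ring. The bromophenyl group was expected to withdraw a little further density and to raise the barrier slightly. For the energy of the whole step, a new bond and a new tetrazole ring should stabilise the product. The forecaster reasoned that the azide would give up its strong internal bonding and that a positive charge on N6 would cost energy, but it was mistaken about that charge, as N6 is formally neutral in the product. The bromophenyl group was expected to push the balance back toward the open azide. The forecaster assumed that the gas phase would give the polar fused form no help. It concluded that the closed form should lie a little below the open azide.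

An energy scale comes next: unless something else is named, an energy here is an electronic energy at ωB97M-V/def2-TZVP on geometries from B3LYP-D3(BJ)/def2-SVP in the gas phase, and a barrier is counted from the reactant at its lowest located minimum. For the climb to the saddle point, the calculation gives a barrier in electronic energy above the reactant at its lowest located minimum at ωB97M-V/def2-TZVP//B3LYP-D3(BJ)/def2-SVP in the gas phase that comes to 24.2 kcal/mol. The blind forecast of 23.0 kcal/mol for the barrier in electronic energy above the reactant at its lowest located minimum at ωB97M-V/def2-TZVP//B3LYP-D3(BJ)/def2-SVP in the gas phase was 1.2 kcal/mol too low, which counts as a hit.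

A second starting point for the count is the minimum at the end of the path itself. Counted from there, the closure has a barrier in electronic energy above the minimum at the reactant end of the path at ωB97M-V/def2-TZVP//B3LYP-D3(BJ)/def2-SVP in the gas phase that comes to 24.2 kcal/mol.

The structures can stay fixed while the method of the energy changes. Keeping the structures of the saddle point and of the minima on both sides as B3LYP-D3(BJ)/def2-SVP gave them, the barrier in electronic energy above the reactant at its lowest located minimum in the gas phase is 25.0 kcal/mol at B3LYP-D3(BJ)/def2-SVP, 26.3 kcal/mol at ωB97X-D/def2-SVP, 26.0 kcal/mol at ωB97X-D/def2-TZVP and 24.2 kcal/mol at ωB97M-V/def2-TZVP. Taking the first move along that series, in electronic energy in the gas phase, the change from B3LYP-D3(BJ)/def2-SVP to ωB97X-D/def2-SVP//B3LYP-D3(BJ)/def2-SVP raises the barrier, counted from the reactant at its lowest located minimum, by 1.3 kcal/mol.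

The step leads to the fused bicycle. The path ends with a reaction energy of 1.1 kcal/mol in electronic energy between the minima at the two ends of the path at ωB97M-V/def2-TZVP//B3LYP-D3(BJ)/def2-SVP in the gas phase. The geometry method gives a reaction energy of 6.5 kcal/mol in electronic energy between the minima at the two ends of the path at B3LYP-D3(BJ)/def2-SVP in the gas phase. The two sides show a reaction energy of 1.2 kcal/mol in electronic energy between the separate, relaxed molecules of the two sides at ωB97M-V/def2-TZVP//B3LYP-D3(BJ)/def2-SVP in the gas phase. The blind forecast of -3.0 kcal/mol for the reaction energy in electronic energy between the separate, relaxed molecules of the two sides at ωB97M-V/def2-TZVP//B3LYP-D3(BJ)/def2-SVP in the gas phase was 4.2 kcal/mol too low.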